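Question: which bonds change in the step `C[SiH:2](C)[CH2:6][C:4](c1ccc(C=O)cc1)=[O:5]>>C[SiH:2](C)[O:5][C:4](c1ccc(C=O)cc1)=[CH2:6]`, and what does the calculation give for its barrier?

Si2-O5 has to be made and Si2-C6 has to be broken. As drawn, from left to right, this step is a 1,3-shift of a silyl group from carbon to oxygen.

The reactant is a ketone with a silyl group on the carbon next to its carbonyl carbon. C4 is that carbonyl carbon: it is doubly bonded to O5 and has two carbon neighbours, the methylene carbon C6 and one carbon of a benzene ring. C6 bears two hydrogens and is singly bonded to Si2. Si2 bears two methyl groups and one hydrogen, and its fourth bond goes to C6. O5 has no bond to anything but C4. The four reacting atoms therefore make an open chain as drawn, with Si2 at one end and O5 at the other. The benzene ring has six carbons, and at the position opposite C4 it carries a formyl group, an aldehyde with a carbonyl group of its own. That group is drawn alike on both sides of the reaction, as are the ring, the two methyl groups and the hydrogen on Si2.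

Besides the bond made and the bond broken, two bonds of the chain change their order: C6-C4 rises to a double bond and C4-O5 drops to a single bond. The product is a silyl enol ether, in which O5 links Si2 to C4 and C6 is a terminal methylene group.

On geometries from B3LYP-D3(BJ)/def2-SVP throughout: electronic energies in the gas phase, with barriers from the reactant at its lowest located minimum. At B3LYP-D3(BJ)/def2-SVP this step's barrier is 33.0 kcal/mol, at B3LYP-D3(BJ)/def2-TZVP 31.6 kcal/mol: a move by -1.4 kcal/mol. For that change the class's median is -1.6 kcal/mol over 118 steps computed alike; eight of ten lie between -2.1 kcal/mol and -1.2 kcal/mol; this step lies inside that span. The barrier at B3LYP-D3(BJ)/def2-SVP with the class's median added came within 0.5 kcal/mol of the barrier at B3LYP-D3(BJ)/def2-TZVP in eight of ten or more of these steps: allow for as much on a next step of the class. This step's own sum, 31.4 kcal/mol, misses its barrier at B3LYP-D3(BJ)/def2-TZVP by 0.2 kcal/mol: within the allowance; with nothing added the two barriers lie 1.4 kcal/mol apart; this step is one of the 118 steps counted.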